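`C[C@@H:2](C1OCCO1)[C:6](=O)[CH:5]=[N+:7]=[N-:8]`

C2-C5 forms, C2-C6 breaks and C5-N7 breaks in this step, `C[C@@H:2](C1OCCO1)[C:6](=O)[CH:5]=[N+:7]=[N-:8]>>C[C@@H:2](C1OCCO1)[CH:5]=[C:6]=O.[N:7]#[N:8]`. C6-C5 rises to a double bond, and N7-N8 becomes the triple bond of `N#N`. In the reactant `C[C@H:2]([C:6](=O)[CH:5]=[N+:7]=[N-:8])C1OCCO1`, C2 carries a methyl group and a five-membered ring with two oxygen atoms, and it takes both of them along as it moves from C6 to C5. The organic product is `C[C@H](C=C=O)C1OCCO1`. The discussion that follows treats one saddle point, quoted in several ways. How high is that saddle point? How much of the number belongs to the kind of energy quoted, how much to the level of theory, and how much to the medium?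

Energies are given in electronic energy at ωB97M-V/def2-TZVP//B3LYP-D3(BJ)/def2-SVP in the gas phase, unless something else is named, and a barrier is counted from the reactant at its lowest located minimum. For this rearrangement the calculation finds a 31.6 kcal/mol barrier in electronic energy above the reactant at its lowest located minimum at ωB97M-V/def2-TZVP//B3LYP-D3(BJ)/def2-SVP in the gas phase. Now the kinds of energy, one at a time. The first term to bring in is the zero-point vibration, and the barrier then stands as a 27.8 kcal/mol barrier in electronic energy with zero-point energy above the reactant at its lowest located minimum at ωB97M-V/def2-TZVP//B3LYP-D3(BJ)/def2-SVP in the gas phase. The thermal terms of the enthalpy come next, with a 28.7 kcal/mol barrier in enthalpy above the reactant at its lowest located minimum at ωB97M-V/def2-TZVP//B3LYP-D3(BJ)/def2-SVP in the gas phase. The step to free energy brings a 25.3 kcal/mol barrier in free energy (harmonic, 1 atm) above the reactant at its lowest located minimum at ωB97M-V/def2-TZVP//B3LYP-D3(BJ)/def2-SVP in the gas phase. A separate handling of the soft vibrations brings a 26.4 kcal/mol barrier in free energy (low modes after Grimme, 1 atm) above the reactant at its lowest located minimum at ωB97M-V/def2-TZVP//B3LYP-D3(BJ)/def2-SVP in the gas phase. The standard state of a free energy fixes the reference, a stated pressure or a stated concentration of each species, to which the value refers. With the reference changed, the calculation has a 25.3 kcal/mol barrier in free energy (harmonic, 1 M) above the reactant at its lowest located minimum at ωB97M-V/def2-TZVP//B3LYP-D3(BJ)/def2-SVP in the gas phase, and beside it a 26.4 kcal/mol barrier in free energy (low modes after Grimme, 1 M) above the reactant at its lowest located minimum at ωB97M-V/def2-TZVP//B3LYP-D3(BJ)/def2-SVP in the gas phase. The level that supplied the geometries carries its own thermal corrections. Going from electronic energy to free energy (harmonic, 1 atm) at B3LYP-D3(BJ)/def2-SVP in the gas phase lowers the barrier, counted from the reactant at its lowest located minimum, by 6.3 kcal/mol, and going from electronic energy to free energy (low modes after Grimme, 1 atm) at B3LYP-D3(BJ)/def2-SVP in the gas phase lowers the barrier, counted from the reactant at its lowest located minimum, by 5.2 kcal/mol.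

Now the electronic energy alone, at one set of structures and several levels of theory. With the saddle point and the minima on both sides kept as optimised at B3LYP-D3(BJ)/def2-SVP, the barrier in electronic energy above the reactant at its lowest located minimum in the gas phase comes to 43.2 kcal/mol at B3LYP-D3(BJ)/def2-SVP, 38.9 kcal/mol at B3LYP/6-31G(d), 36.6 kcal/mol at ωB97X-D/def2-TZVP and 31.6 kcal/mol at ωB97M-V/def2-TZVP. Each of these can be set against the level of the geometry. Going from B3LYP-D3(BJ)/def2-SVP to B3LYP/6-31G(d)//B3LYP-D3(BJ)/def2-SVP, in electronic energy in the gas phase, lowers the barrier, counted from the reactant at its lowest located minimum, by 4.3 kcal/mol. In the same way, going from B3LYP-D3(BJ)/def2-SVP to ωB97X-D/def2-TZVP//B3LYP-D3(BJ)/def2-SVP, in electronic energy in the gas phase, lowers the barrier, counted from the reactant at its lowest located minimum, by 6.6 kcal/mol.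

Last comes the medium, with continuum models of two solvents. Going from the gas phase to a conductor-like polarizable continuum model of acetonitrile at B3LYP-D3(BJ)/def2-SVP, in electronic energy, moves the barrier, counted from the reactant at its lowest located minimum, by 0.3 kcal/mol, which counts as about the same. For the other solvent, going from the gas phase to a conductor-like polarizable continuum model of toluene at B3LYP-D3(BJ)/def2-SVP, in electronic energy, moves the barrier, counted from the reactant at its lowest located minimum, by 0.2 kcal/mol, which counts as about the same, and going from the gas phase to the SMD (solvation model based on density) continuum model of toluene at B3LYP-D3(BJ)/def2-SVP, in electronic energy, raises the barrier, counted from the reactant at its lowest located minimum, by 1.4 kcal/mol.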